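Student: When the central double bond of `C#CC(N)=C(N)N` comes apart, where on the path does the transition state lie, and how high is it?

Tutor: Start with what the drawing shows. With labels the reaction is `C#C[C:7](=[C:3](N)[NH2:9])[NH2:2]>>N[C-:3]=[NH2+:9].C#C[C-:7]=[NH2+:2]`. C3 and C7 are joined by a double bond. C3 bears two amino groups, one of them with the nitrogen N9. C7 bears one amino group, with the nitrogen N2, and an ethynyl group. The bond C3-C7 breaks, and no new bond is made between the two pieces. Each product is drawn with a negative carbon doubly bonded to a positive nitrogen: `N[C-:3]=[NH2+:9]` comes from the C3 side and `C#C[C-:7]=[NH2+:2]` from the C7 side.

Before any number, here is what a forecaster who saw only the structures made of this. The forecaster reasoned that a true double bond between two substituted carbons is being cut and, mistakenly, that the fragments get no new bonding in return (each in fact gains C-N π bonding), so the barrier should be large. It thought that the amino groups would already weaken the bond, so that the barrier should stay under the usual strength of a double bond. The forecaster argued that the nitrogens could support their carbons only once the fragments are almost free, so the transition state should look like the products. The forecaster judged that a single bond-breaking event should leave no place to rest on the way.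

Now walk along the path. Two conventions come before the numbers. On energies, barriers are counted from the minimum at the reactant end of the path; unless something else is named they are given in electronic energy, in the gas phase, at B3LYP-D3(BJ)/def2-SVP. On the electronic measures, the bond orders are of Wiberg's kind, in the IAO basis and the charges are IAO charges.

Look at the central bond at the start of the stretch: 1% into the stretch of the path in which the bonds change, the electronic energy at B3LYP-D3(BJ)/def2-SVP in the gas phase stands at 15.1 kcal/mol above the minimum at the reactant end of the path; C3-C7 is 1.39 Å long (bond order 1.40).

The thing to watch next is the distance between the two carbons and what remains of the bonding between them, close to the top of the profile: 76% into that stretch the energy stands at 109.0 kcal/mol; C3-C7 is 2.42 Å long (bond order 0.33).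

How is the bond doing in the middle of the stretch? There the calculation finds that C3-C7 is half changed at 52% of the stretch of the path in which the bonds change.

Where is the top itself? In the calculation the transition state comes at 78% of that stretch. As for its position, the blind forecast that the transition state would be late holds: judged by how far the bond changes have come, the transition state is late.

Now the height. The path's own summit gives a barrier in electronic energy above the minimum at the reactant end of the path at B3LYP-D3(BJ)/def2-SVP in the gas phase that comes to 109.4 kcal/mol. A second level on the same geometries yields a barrier in electronic energy above the minimum at the reactant end of the path at ωB97M-V/def2-TZVP//B3LYP-D3(BJ)/def2-SVP in the gas phase that comes to 116.7 kcal/mol. On the size of the climb, the blind forecast of 50.0 kcal/mol for the barrier in electronic energy above the minimum at the reactant end of the path at B3LYP-D3(BJ)/def2-SVP in the gas phase came out 59.4 kcal/mol too low.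

That leaves the form of the profile. The blind forecast that the path would run in one stage holds: the path runs in one stage.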